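In `F[C:3]F.C[C:1](C)=[CH:5]C1CCCC1>>C[C:1]1(C)[C:3](F)(F)[C@H:5]1C1CCCC1`, two methyl groups sit on C1, and one hydrogen and a cyclopentyl ring sit on C5, the two ends of the double bond of the alkene `CC(C)=CC1CCCC1`. The third reacting atom, C3, is the carbon of `F[C]F`, and it carries two fluorines and no hydrogen.

The step drawn here, read from left to right, is an addition of a singlet carbene to an alkene (cyclopropanation).

What stands on the product side? One molecule alone, `C[C:1]1(C)[C@H:5](C2CCCC2)[C:3]1(F)F`, which holds every atom of both reactants. It is a cyclopropane, and its ring is built from C1, C3 and C5.

Which bonds are new? C3-C1 forms and C3-C5 forms, so C3 is bonded to both ends of the former alkene. C3 starts with two bonds, both to fluorine, and ends with four.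

Is any bond gone? None breaks outright as drawn. C1-C5 drops to a single bond and becomes the third side of the ring.

Where does the product carry a stereocentre? C5 is drawn with a defined configuration, and its four partners are hydrogen, the cyclopentyl ring, C1 and C3. C1 has two identical methyl groups and C3 two identical fluorines, and neither of these atoms is a stereocentre.

The energies are electronic, in the gas phase; only the level of the energy changes: the geometries are those of B3LYP-D3(BJ)/def2-SVP; each reaction energy is taken between the separate, relaxed molecules of the two sides.

This step's reaction energy reads -56.5 kcal/mol at B3LYP-D3(BJ)/def2-SVP and -47.1 kcal/mol at B3LYP-D3(BJ)/def2-TZVP; the shift is +9.4 kcal/mol.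

Over 134 counted steps of this class, the shift has its median at +9.4 kcal/mol; +8.7 kcal/mol to +10.1 kcal/mol holds eight of ten; among those counted, this step lies inside that span.

As to a further step of the class, the reaction energy at B3LYP-D3(BJ)/def2-TZVP is estimated as the one at B3LYP-D3(BJ)/def2-SVP plus 9.4 kcal/mol, with a margin of 0.7 kcal/mol, as far as that span reaches from the median; the margin tells how well the one level can stand in for the other in this class, not how accurate either is.

On this step -56.5 kcal/mol plus 9.4 kcal/mol gives -47.1 kcal/mol, which is the value computed at B3LYP-D3(BJ)/def2-TZVP to the tenth.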